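How high is the barrier that holds this cyclohexane ring in its chair? The answer starts at the drawing. `c1(cn(nc1)C)-c1cc(ccn1)C(=O)/N=c1\[nH]c2ccccc2[n:8]1[C@@H:6]1[CH2:1][CH2:2][C@H:3]([CH2:7][CH2:5]1)[OH:4]` The ring carries a hydroxyl group, O4, on C3, and across from it C6 bonds to N8 of a benzimidazole-type unit, whose exocyclic imine nitrogen leads to an acyl group on a pyridine with a methylpyrazole attached. The moving part is the ring C6-C5-C7-C3-C2-C1. What happens here is a cyclohexane ring passing out of its chair. The chair is the one in which N8 on C6 is equatorial and O4 on C3 is equatorial. The origin of the structures and energies is the neural network potential OrbMol v2.

The forecaster reasoned that this start was already the most comfortable form of the ring, with no axial clash to relieve, and put the cost near that of bare cyclohexane, mostly torsional eclipsing at a half-chair-like barrier. The forecaster noted that C6 and C3 sat opposite each other, which let a twist-boat keep both substituents roughly equatorial-like and free of flagpole contacts. The hydroxyl group seemed to add almost nothing, and the forecaster judged it too far from the acyl imine and the ring nitrogens to form a new hydrogen bond. The benzimidazole-type group was taken as the main perturbation, able to add a little to the barrier if the torsion passed through an awkward eclipsing at C6. The forecaster thought some of that could return in the twist-boat, where the group could rotate and relax. The forecast therefore settled on a barrier slightly above that of the parent ring and an end point well above the start.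

The calculation comes next. The potential aims to copy ωB97M-V with def2-TZVPD. From the chair the ring moves to a twist-boat. Counting starts at the starting minimum, in gas-phase electronic energy, if nothing else is said. The ring makes a climb of 9.5 kcal/mol in electronic energy to the saddle point. The path was followed from a single starting conformer. For the barrier in electronic energy the forecast stood at 11.0 kcal/mol, 1.5 kcal/mol too high. The ring also faces a barrier of 9.7 kcal/mol in free energy at 298 K, low modes after Grimme. The twist-boat then sits behind a barrier of 5.3 kcal/mol in electronic energy for the way back. The second minimum sits 4.2 kcal/mol above the first in electronic energy. In free energy at 298 K, end minus start is 4.5 kcal/mol. The guess for the end minus the start in electronic energy, 6.0 kcal/mol, came out 1.8 kcal/mol too high. The ring's puckering amplitude goes from 0.58 Å in the chair to 0.59 Å in the transition state and to 0.77 Å in the twist-boat. Other ways out of this chair, and the other chair, were not computed.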